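`CCOC(=O)C1=C(C)N=C(C)/[C:4](=C(/O)OCC)[C@@H]1[c:9]1c(C)o[n:7][c:2]1-[c:8]1[cH:1]c(Cl)cc[c:6]1[O:3]C`

How high is the barrier to turning one ring past the other about the bond C2-C8? The answer begins with the drawing.

`CCOC(=O)C1=C(C)N=C(C)/[C:4](=C(/O)OCC)[C@@H]1[c:9]1c(C)o[n:7][c:2]1-[c:8]1[cH:1]c(Cl)cc[c:6]1[O:3]C`

The bond C2-C8 joins C2 of the five-membered ring, which holds N7 with an oxygen beside it, to C8 of the six-membered aromatic ring, which carries the chlorine on the carbon next to C1. What happens here is a rotation around the bond between two aromatic rings, through the plane. Every bond stays in place throughout, and the motion is a turn about C2-C8. Around C2-C8, C9 bears a branched alkyl carbon, N7 is bare, C6 bears a methoxy group and C1 bears a hydrogen. That carbon belongs to a six-membered ring containing nitrogen, and C4 is its ring neighbour. Both geometries and energies come from the neural network potential OrbMol v2.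

The forecaster judged that conjugation across C2-C8 offered only a small reward for flatness and that sterics would decide the geometry. The main trouble was placed at C9, whose tertiary ring carbon was pressed against H1 in the flat form; the wide exterior angles of the five-membered ring eased this contact somewhat, yet that substituent could not bend away readily, its own neighbours being crowded. On the other edge, the bare N7 was thought to cost little in bulk, although its lone pair repelled those of O3, and the methoxy group, held roughly in the plane of its ring and pointing away from C8, had no way to escape. This passage was judged the easier route, since the alternative brought the methoxy group against the bulky substituent. Some relief was credited to angle opening at C2 and C8, to out-of-plane bending and to a small shift of the neighbouring ring, and the barrier was put at a moderate height. The starting minimum was pictured as strongly twisted yet short of perpendicular, with some conjugation surviving and the benzene ring leaning against its neighbour.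

The potential was fitted to ωB97M-V/def2-TZVPD. The path runs from the first minimum through the transition state to the second minimum. The measure is gas-phase electronic energy, from the starting form. The calculated path has a barrier of 11.9 kcal/mol. The path began from a single initial conformer. The end lies 1.2 kcal/mol above the start, leaving 10.7 kcal/mol for the reverse step.

At the transition state C9 faces C1 and N7 faces C6. The twist of one ring against the other reads 1° at the transition state, against about 85° in the first minimum and about 85° in the second minimum. At the transition state the torsion C9-C2-C8-C6 comes to -179°. The contacts at the edges of the passage come next. Where C9 passes C1, the nearest approach is C4···H1 at 2.37 Å. On the edge where N7 faces C6, the closest contact at the transition state is N7···O3 at 2.57 Å. The remaining geometry is read from the bond itself and the angle at C8. The angle C2-C8-C1 reads 119° at the transition state, against 121° in the first minimum and 120° in the second minimum. C2-C8 keeps the value 1.48 Å from start to end. The passage with C9 facing C6 was not computed.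

The forecast can now be set against these results. The guess of 7.5 kcal/mol for the barrier turned out 4.4 kcal/mol too low. For the twist at the start the guess stood at 62°, about 23° too narrow.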